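A forecaster looking at this step could see the drawn structures and the bonds that change, and it could see no number from the calculation. The step as drawn runs `CCC[c:9]1[n:5][s:4][c:6](=O)[o:7]1>>CCC[C:9]#[N+:5][S-:4].O=[C:6]=[O:7]`. As drawn, from left to right, this step is a loss of carbon dioxide from a 1,3,4-oxathiazol-2-one to a nitrile sulfide. The reactant is a five-membered ring whose atoms run C9, N5, S4, C6, O7 and back to C9. A propyl group stands on C9, and C6 carries an oxygen outside the ring. Two ring bonds break, C9-O7 and S4-C6, and no bond is drawn as forming. The ring therefore comes apart into two fragments. C6 and O7 leave with the outer oxygen as carbon dioxide. C9, N5 and S4 stay joined in a chain, with a triple bond drawn between C9 and N5, a positive formal charge on N5 and a negative one on S4.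

The forecaster reasoned that the ring would lose its delocalization. It reasoned that two sigma bonds would be cleaved with only partial compensation from the new pi bonds. The forecaster thought that the product dipole would be high in energy. From these costs the forecaster inferred one figure for the barrier. The forecaster judged S4-C6 to be the longer and weaker of the two ring bonds. It reasoned that S4-C6 should be stretched further at the saddle point because the bond was attached to the carbon bound for carbon dioxide. The forecaster expected C9-O7 to lag because that bond was shorter and stronger in the reactant. The forecaster inferred a length for each of the two bonds from this contrast. It reasoned that bond breaking would be under way while the nitrile sulfide was not yet linear and the carbon dioxide was still bent. The forecaster concluded that the transition state should be central.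

The optimised ring has a C9-O7 distance of 1.37 Å at the reactant end of the path and an S4-C6 distance of 1.79 Å. The saddle point on the way to the two fragments has a single imaginary frequency of 423i cm-1. This structure shows a C9-O7 distance of 2.05 Å at the transition state. The forecast of 1.85 Å for C9-O7 came out 0.20 Å too short. For the other breaking bond, the optimised structure has an S4-C6 distance of 2.20 Å. The forecast of 2.35 Å for S4-C6 came out 0.15 Å too long, which counts as a hit.

How far have the bonds come at this point? The bond orders are of Wiberg's kind, in the IAO basis and the charges are IAO charges, at B3LYP-D3(BJ)/def2-SVP. The two breaking bonds carry a bond order of 0.26 for C9-O7 at the transition state and a bond order of 0.53 for S4-C6. Ring bonds that stay intact carry a bond order of 2.29 for C9-N5 and a bond order of 1.55 for C6-O7. C9-O7 has covered 75% of the way to its product bond order, and S4-C6 has covered 50% of the way to its product bond order. On average the two breaking bonds stand at 63% of their change in bond order. Concerning where the saddle point lies on the path, the blind forecast that the transition state would be central does not hold: the saddle point is late.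

The sequence of the two bonds comes next: C9-O7 is further along than S4-C6 at the transition state, and along the path C9-O7 changes before S4-C6. The blind forecast that S4-C6 would be stretched further and that C9-O7 would lag does not hold. C9-O7 makes up 66% of the stretching of the two breaking bonds in the imaginary mode, and S4-C6 makes up 34% of the stretching of the two breaking bonds in the imaginary mode. The path has a single stage. On the way to the saddle point, the calculation assigns S4 a charge of 0.33 e on S4 at the reactant end of the path and then a charge of 0.08 e on S4 at the transition state. C6 carries a charge of 0.36 e on C6 at the reactant end of the path and then a charge of 0.51 e on C6 at the transition state. O7 carries a charge of -0.30 e on O7 at the reactant end of the path and then a charge of -0.44 e on O7 at the transition state.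

What remains is the energy of the step. Unless something else is named, an energy here is an electronic energy at ωB97M-V/def2-TZVP on geometries from B3LYP-D3(BJ)/def2-SVP in the gas phase, and a barrier is counted from the minimum at the reactant end of the path. Between the two ends, the calculation has a 16.6 kcal/mol reaction energy in electronic energy between the minima at the two ends of the path at ωB97M-V/def2-TZVP//B3LYP-D3(BJ)/def2-SVP in the gas phase. With the saddle point and the minima on both sides kept as optimised at B3LYP-D3(BJ)/def2-SVP, the barrier in electronic energy above the minimum at the reactant end of the path in the gas phase comes to 32.3 kcal/mol at B3LYP-D3(BJ)/def2-SVP, 39.0 kcal/mol at M06-2X/6-31G(d), 37.8 kcal/mol at M06-2X/def2-TZVP, 38.5 kcal/mol at ωB97X-D/def2-TZVP and 38.7 kcal/mol at ωB97M-V/def2-TZVP. The blind forecast of 32.0 kcal/mol for the barrier in electronic energy above the minimum at the reactant end of the path at ωB97M-V/def2-TZVP//B3LYP-D3(BJ)/def2-SVP in the gas phase came out 6.7 kcal/mol too low.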